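All the forecaster had to go on was the drawing: the structures at both ends of the step, the bonds that change, the level, the medium and what was being asked. It could see which atoms were joined to which, but it had no energy, no distance and no charge from the calculation. A chemist reading this starts from the same place, so here is the step as drawn: `COC[C:1](c1ccco1)=[O+:6][BH3-:3]>>COC[C@@H:1](c1ccco1)[O:6][BH2:3]`.

The step drawn here, read from left to right, is a hydride shift from boron to carbon in the Lewis adduct of a borane and a carbonyl compound.

On the left, B3 carries three hydrogens, and H3 is one of them. O6 is joined to B3 by a single bond and to C1 by a double bond, with a formal positive charge on O6 and a formal negative charge on B3. C1 also carries a methoxymethyl arm and a furan ring, joined through the ring carbon next to the ring oxygen. On the right, the former H3 sits on C1, B3 keeps two hydrogens, and O6 has single bonds to both C1 and B3. Neither O6 nor B3 has a formal charge there, and C1 now holds four different groups. H3-C1 forms, B3-H3 breaks, and C1-O6 drops to a single bond.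

The forecaster reasoned that the bound borane would turn C1 into a strongly electrophilic centre. It reasoned that the furan ring would feed electrons into the activated carbonyl, and that this would make C1 somewhat less eager to take the hydride. The forecaster judged that the methoxymethyl arm would do little. The forecaster assumed there would be no approach penalty because the hydrogen would already be held beside C1. The main cost should be the tight ring arrangement and the partial loss of the boron-hydrogen bond. The forecaster inferred a figure for the barrier from these costs. The forecaster pictured the hydride caught between boron and carbon with both partial bonds markedly stretched. It assumed that B3-H3 would be moderately elongated and that H3-C1 would still be long. It concluded that the transition state should be central.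

From here on the figures belong to the calculation. For the energies, unless something else is named, an energy here is an electronic energy at ωB97M-V/def2-TZVP on geometries from B3LYP-D3(BJ)/def2-SVP in the gas phase and a barrier is counted from the reactant at its lowest located minimum.

Taking H3 across to C1 in this step meets a 15.1 kcal/mol barrier above the reactant at its lowest located minimum, in electronic energy at ωB97M-V/def2-TZVP//B3LYP-D3(BJ)/def2-SVP in the gas phase. The blind forecast of 14.0 kcal/mol for the barrier in electronic energy above the reactant at its lowest located minimum at ωB97M-V/def2-TZVP//B3LYP-D3(BJ)/def2-SVP in the gas phase was 1.1 kcal/mol too low, which counts as a hit. The path runs in one stage, and its top has a single imaginary frequency of 275i cm-1. H3-C1 makes up 98% of the stretching of the two forming and breaking bonds in the imaginary mode, and B3-H3 makes up 2% of the stretching of the two forming and breaking bonds in the imaginary mode. From end to end the calculation has a -32.9 kcal/mol reaction energy between the reactant and the product, each at its lowest located minimum, in electronic energy at ωB97M-V/def2-TZVP//B3LYP-D3(BJ)/def2-SVP in the gas phase.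

Now the geometry, starting on the boron side. H3 sets out with a B3-H3 distance of 1.23 Å at the reactant end of the path. Next comes a B3-H3 distance of 1.26 Å at the transition state. The forecast of 1.38 Å for B3-H3 was 0.12 Å too long.

Across the gap to carbon, the optimised structure has an H3-C1 distance of 1.95 Å. The forecast of 1.50 Å for H3-C1 was 0.45 Å too short. The new bond ends up with an H3-C1 distance of 1.10 Å at the product end of the path.

For the bonding itself, bond orders are Wiberg bond orders in the IAO basis and charges are IAO charges, at B3LYP-D3(BJ)/def2-SVP. The two bonds that carry H3 show an H3-C1 bond order of 0.10 at the transition state and a B3-H3 bond order of 0.80. Around oxygen the calculation has a C1-O6 bond order of 1.28 and a B3-O6 bond order of 0.64.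

Boron shows a charge of -0.27 e on B3 at the reactant end of the path beside a charge of -0.18 e on B3 at the transition state. C1 shows a charge of 0.34 e on C1 at the reactant end of the path beside a charge of 0.38 e on C1 at the transition state. The travelling hydrogen shows a charge of -0.04 e on H3 at the reactant end of the path beside a charge of -0.01 e on H3 at the transition state.

That leaves the look of the transition state. H3-C1 stands at 9% of its change in bond order, and B3-H3 stands at 16% of its change in bond order. The two forming and breaking bonds have made 12% of their change in bond order on average. The blind forecast that the transition state would be central does not hold: the transition state is early.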